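`[CH2:5]=[O+:3][O-:8].C[C:7](c1ccccc1)=[CH2:1]>>C[C:7]1(c2ccccc2)[CH2:5][O:3][O:8][CH2:1]1`

`[CH2:5]=[O+:3][O-:8].CC[C:7](C)=[CH2:1]>>CC[C:7]1(C)[CH2:5][O:3][O:8][CH2:1]1`

The two reactions shown share their class: either one, taken from left to right as drawn, is a 1,3-dipolar cycloaddition of a carbonyl oxide to an alkene.

Both reactions start from the same carbonyl oxide: methylene carbon C5 doubly bonded to O3, which carries the formal plus charge, and O3 singly bonded to O8, which carries the formal minus charge. Both alkenes have a methylene end, C1, doubly bonded to C7, and C7 also bears a methyl group. That makes two molecules on each left-hand side. Each right-hand side is a single neutral molecule built on a five-membered ring of three carbons and two adjacent oxygens. Reading round that ring: C7, C5, O3, O8, C1, back to C7. Two bonds form, the same ones in both reactions: C5-C7 and O8-C1. C5-O3 drops to a single bond, and so does C7-C1. The formal charges on O3 and O8 are gone as well. The one group that changes stands on C7: a phenyl group in the phenyl member, an ethyl group in the ethyl member. On the left-hand side it hangs on an alkene carbon; on the right-hand side, on the ring carbon between C5 and C1. On both sides it is bonded directly to C7, an atom whose bonds change.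

Structures are not part of the comparison: reactants and products are those of B3LYP-D3(BJ)/def2-SVP, and so are the harmonic frequencies; right-hand side less left-hand side, taken between the separate, relaxed molecules of the two sides: that is either member's reaction energy; only the kind of energy changes; level and medium stay B3LYP-D3(BJ)/def2-SVP and the gas phase; which member has the lower, that is the more negative, reaction energy is said only for differences above 1.0 kcal/mol; each free energy is that of ideal gases at 1 atm and 298.15 K; both reactions join two molecules into one; the entropy lost with the free motion of two molecules enters only the free energy, with a plus sign.

In electronic energy, -63.3 kcal/mol is computed as the reaction energy of the phenyl member, -64.8 kcal/mol as that of the ethyl member, so that the ethyl member lies 1.5 kcal/mol lower.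

The reaction energies in free energy are -44.6 kcal/mol (the phenyl member) and -46.5 kcal/mol (the ethyl member); the ethyl member's reaction energy is the lower of the two, by 1.9 kcal/mol.

Run the ethyl member's reaction forwards and the phenyl member's backwards, on paper: the energy of that exchange is the ethyl member's reaction energy less the phenyl member's.

The step from electronic energy to free energy changes the reaction energy of the phenyl member by +18.7 kcal/mol and that of the ethyl member by +18.3 kcal/mol: the difference goes from -1.5 kcal/mol to -1.9 kcal/mol, a change of 0.4 kcal/mol.

The count for this class covers 196 pairs built from 175 reactions: the median sizes are 17.9 kcal/mol for the shift of a reaction energy and 0.4 kcal/mol for the change of a difference; in eight pairs out of ten the change stays at 0.8 kcal/mol or less; a lower member can be named in electronic energy in 136 pairs: in free energy the same member is lower in 121, the other in none, and the call is too close in 15; that count includes this pair.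

If the pair is a new one of this class, the difference in electronic energy serves as the estimate in free energy, to within 0.8 kcal/mol eight times out of ten; the ranking is kept in 121 of 136 ranked pairs; single reaction energies are shifted at least twice as much, 17.9 kcal/mol against 0.4 kcal/mol in the median; the counts compare one setting with the other and give no verdict on the harmonic treatment.

Carried over unchanged, this pair's difference would be off by 0.4 kcal/mol, within the 0.8 kcal/mol allowed; and the ethyl member keeps the lower reaction energy from electronic energy to free energy.

How often such an estimate holds was counted on some computed cases of the class; for further cases it may hold less often.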